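`C=C/[CH:6]=[CH:1]\[CH:5]=[CH:9]/[CH2:4]C(OC)OC>>C=C[CH2:6]/[CH:1]=[CH:5]\[CH:9]=[CH:4]\C(OC)OC`

`C=C/[CH:6]=[CH:1]\[CH:5]=[CH:9]/[CH2:4]C(F)(F)F>>C=C[CH2:6]/[CH:1]=[CH:5]\[CH:9]=[CH:4]\C(F)(F)F`

Taken from left to right as drawn, the one reaction is a [1,5]-sigmatropic hydrogen shift and so is the other.

The dimethoxymethyl member and the trifluoromethyl member share one carbon chain: a vinyl end attached to C6, then C1, C5, C9 and C4 in a row. On the left-hand side of each reaction, this chain has three double bonds in an unbroken alternating run, ending at a saturated carbon, C4, which holds H4. On the right-hand side comes the vinyl end, then a saturated C6 holding the former H4, then a run of two double bonds that ends at C4. In both reactions, the H4-C6 bond forms and the H4-C4 bond breaks. C4-C9 rises to a double bond, and so does C5-C1. C9-C5 drops to a single bond, and so does C1-C6. The one group changed from member to member stands on C4: a carbon bearing a hydrogen and two methoxy groups in the dimethoxymethyl member, a carbon bearing three fluorines in the trifluoromethyl member. On both sides, that group sits directly on C4, an atom whose bonds change, next to C9 and four bonds along the chain from C6.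

The reaction energies compared are electronic ones, for the gas phase; either member's reaction energy is a difference between the reactant and the product, each at its lowest located minimum: right-hand side less left-hand side; a difference of 1.0 kcal/mol or less is too close to call; above that, the lower reaction energy is the more negative or less positive one; the structures of reactants and products were optimised once, at B3LYP-D3(BJ)/def2-SVP, and both levels use them.

The dimethoxymethyl member has a reaction energy of 5.7 kcal/mol at B3LYP-D3(BJ)/def2-SVP, the trifluoromethyl member one of 7.8 kcal/mol: a difference of 2.1 kcal/mol, and the dimethoxymethyl member lies lower.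

The dimethoxymethyl member's reaction energy at B3LYP-D3(BJ)/def2-TZVP amounts to 5.1 kcal/mol, the trifluoromethyl member's to 7.1 kcal/mol; the dimethoxymethyl member's reaction energy is the lower of the two, by 2.0 kcal/mol.

The difference, the trifluoromethyl member's reaction energy less the dimethoxymethyl member's, is itself a reaction energy: that of a formal exchange, the trifluoromethyl member's reaction run forwards and the dimethoxymethyl member's run backwards.

On going from B3LYP-D3(BJ)/def2-SVP to B3LYP-D3(BJ)/def2-TZVP the reaction energy of the dimethoxymethyl member shifts by -0.6 kcal/mol, the one of the trifluoromethyl member by -0.7 kcal/mol; the difference was +2.1 kcal/mol and becomes +2.0 kcal/mol: a change of 0.1 kcal/mol.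

Within the class (146 counted pairs from 105 reactions), the median sizes are 0.4 kcal/mol for the shift of a reaction energy and 0.3 kcal/mol for the change of a difference; in eight pairs out of ten the change stays at 0.6 kcal/mol or less; ranking is possible at B3LYP-D3(BJ)/def2-SVP for 81 pairs: at B3LYP-D3(BJ)/def2-TZVP the ranking comes out the same in 66, opposite in none, too close to call in 15; this pair is part of that count.

On a further pair from this class, the difference at B3LYP-D3(BJ)/def2-SVP is kept as the estimate at B3LYP-D3(BJ)/def2-TZVP, with 0.6 kcal/mol either way covering eight cases out of ten; the ranking is kept in 66 of 81 ranked pairs; one reaction energy alone shifts by 0.4 kcal/mol in the median, more than the 0.3 kcal/mol of a difference but short of double; the 0.6 kcal/mol reflects how the differences scatter, not how accurate either level is.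

This pair's own difference changes by 0.1 kcal/mol between the two settings, within the rule's 0.6 kcal/mol; and the dimethoxymethyl member keeps the lower reaction energy from B3LYP-D3(BJ)/def2-SVP to B3LYP-D3(BJ)/def2-TZVP.

How often such an estimate holds was counted on some computed cases of the class; for further cases it may hold less often.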